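`C[C:9]#[N+:8][N-:1][C:5](C(F)(F)F)=[CH2:6]`

C9-C6 is the one bond that has to be made, and none has to be broken outright, in `C[C:9]#[N+:8][N-:1][C:5](C(F)(F)F)=[CH2:6]>>C[C:9]1=[N:8][N:1]=[C:5](C(F)(F)F)[CH2:6]1`. The step drawn here, read from left to right, is a 1,5-electrocyclisation of an N-vinyl nitrile imine. The reactant is an open chain of five heavy atoms, running C9, N8, N1, C5, C6. At one end stands C9, which carries a methyl group and is triply bonded to N8. N8 bears a formal positive charge and is singly bonded to N1, which bears a formal negative charge. N1 is singly bonded to C5. C5 carries the trifluoromethyl group and is doubly bonded to C6, a methylene end with two hydrogens. The two ends of the chain, C9 and C6, are the atoms that have to be joined. The methyl group on C9 and the trifluoromethyl group on C5 are substituents at reacting atoms, and their own bonds stay as drawn. The two hydrogens of C6 remain on it, and no hydrogen changes its atom. The remaining changes are changes of bond order. C9-N8, a triple bond in the reactant, is a double bond in the product. N1-C5 rises to a double bond. C5-C6 drops to a single bond. N1-N8 is drawn as a single bond on both sides. What is new in the product is a five-membered ring without formal charges, in which C6 is a methylene carbon bonded to both C9 and C5. On geometries from B3LYP-D3(BJ)/def2-SVP throughout: electronic energies in the gas phase, with barriers from the reactant at its lowest located minimum. From B3LYP-D3(BJ)/def2-SVP to B3LYP-D3(BJ)/def2-TZVP this step's barrier goes from 20.1 kcal/mol to 18.9 kcal/mol: by -1.2 kcal/mol. Its class, 100 steps computed alike, has a median of -1.2 kcal/mol for that change, with eight of ten from -1.5 kcal/mol to -0.8 kcal/mol: this step lies inside that span. For a next step of this class computed alike: add the class's median to the barrier at B3LYP-D3(BJ)/def2-SVP and allow for 0.4 kcal/mol: in eight of ten or more of these steps the sum lay that near the barrier at B3LYP-D3(BJ)/def2-TZVP. On this step itself 20.1 kcal/mol with the median added gives 18.9 kcal/mol, 0.0 kcal/mol from the 18.9 kcal/mol at B3LYP-D3(BJ)/def2-TZVP: within that allowance; without the median added the miss is 1.2 kcal/mol; this step is one of the 100 steps counted.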